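The question is which bonds change in the step `c1ccc([C:10]([CH:9]=[C:5]=[O:8])=[O:1])cc1.COC(=O)[CH:6]=[O:4]>>COC(=O)[C@H:6]1[O:1][C:10](c2ccccc2)=[CH:9][C:5](=[O:8])[O:4]1` and how high its barrier stands.

In `[O:8]=[C:5]=[CH:9][C:10](=[O:1])c1ccccc1`, C10 carries the phenyl ring and the carbonyl oxygen O1, and its third neighbour is C9, a carbon with one hydrogen. C9 is double-bonded to C5, and C5 is double-bonded to O8, so C9, C5 and O8 make up a ketene unit with the benzoyl group on its C9 end. In `COC(=O)[CH:6]=[O:4]`, C6 carries one hydrogen, the aldehyde oxygen O4 and the methyl ester group.

The answer starts from the atoms that can be joined. The chain O1, C10, C9, C5 has four atoms and two free ends, O1 and C5. The aldehyde offers two atoms, C6 and O4. Four atoms and two atoms, joined at both ends, close a ring of six. The aldehyde can lie in two orientations across the chain, and the drawn product `COC(=O)[C@@H:6]1[O:4][C:5](=[O:8])[CH:9]=[C:10](c2ccccc2)[O:1]1` has O1 on C6 and O4 on C5.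

Hence O1-C6 forms and C5-O4 forms, and no bond is marked as breaking. The count of drawn double bonds among these atoms goes from four to two. The two that remain in the product are C10-C9, which rises to a double bond, and the carbonyl on C5, where O8 stays as drawn. The ring in the product holds two oxygens and four carbons, in the order C6, O1, C10, C9, C5, O4. C6 now carries the ester group, its hydrogen and both ring oxygens, and C10 keeps the phenyl ring. In the transition state, a carbonyl group lies s-cis to the reacting double bond beside it.

No structure was relaxed in a solvent: each number there rests on single points at the gas-phase geometries and is set against the gas phase; energies are electronic, at B3LYP-D3(BJ)/def2-SVP, the barrier counted from the complex of the two partners; 0.5 kcal/mol or less counts as about the same. For this step the calculation arrives at a barrier of 9.0 kcal/mol in the gas phase. In acetonitrile the conductor-like model raises the barrier by 0.3 kcal/mol and SMD lowers it by 0.4 kcal/mol: both count as about the same as in the gas phase. In toluene the conductor-like model raises the barrier by 0.2 kcal/mol and SMD lowers it by 0.6 kcal/mol: the first counts as about the same as in the gas phase. Between the two solvents in the conductor-like model the barrier differs by 0.1 kcal/mol, which counts as about the same. By charge is meant the IAO charge. The labelled atoms are, as drawn, O1 and C10 of the benzoyl carbonyl, C9, C5 and O8 of the ketene unit, and C6 and O4 of the aldehyde: O1-C6 and C5-O4 form, C10-C9 rises to a double bond, and O1-C10, C9-C5 and C6-O4 each drop to a single bond. Signs aside, the labelled atoms bear about as much charge at the transition state as at the reactant end of the path. Take 100 steps computed alike whose labelled atoms bear about as much charge, signs aside, at the transition state: acetonitrile in the conductor-like model lowers the barrier in 46 of them, leaves it about the same in 36 and raises it in 18; this step is among the 36 with about the same barrier; in SMD acetonitrile leaves this step's barrier about the same.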